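On seeing `CC[CH:4]=[C:8]=O.CC(C)=[C:6]=[O:2]>>CC[C@H:4]1[C:8](=O)[O:2][C:6]1=C(C)C`, the forecaster thought of two ketenes and of a closure that would be strongly uneven between its two bonds. The step drawn here, read from left to right, is a [2+2] cycloaddition of two ketenes to a 4-alkylidene beta-lactone (the diketene type). Partner A is `CC[CH:4]=[C:8]=O`, which bears C4 and C8, and partner B is `CC(C)=[C:6]=[O:2]`, which bears O2 and C6. Partner A carries an ethyl group on C4, and C8 is the carbon double-bonded to oxygen. Partner B carries two methyl groups on the carbon next to C6. The drawn product holds a four-membered ring. Its ring atoms are C4, C8, O2 and C6. New bonds C4-C6 and C8-O2 close that ring, and the carbon bearing the two methyl groups stays double-bonded to C6 outside it. C8 keeps its own oxygen as a carbonyl.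

The forecaster reasoned that the central carbon of a ketene was the electrophilic site and the terminal carbon the nucleophilic one. It reasoned that C4 would attack C6 and form C4-C6 as the leading bond. The forecaster expected O2 to gain negative charge during that attack and then close onto C8. The forecaster expected C8-O2 to lag well behind. It expected C4-C6 to be fairly advanced at the transition state. It expected C8-O2 to be much longer there, with the ring far from closed. The forecaster judged that the exothermic ring formation and the partly formed leading bond would make the transition state central. The forecaster reasoned that the ring closure would be enthalpically favourable. It reasoned that the transition state would carry zwitterionic character poorly stabilised without solvent. The forecaster inferred a figure for the barrier from those two thoughts.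

Start with the carbon-carbon contact. The calculation has C4-C6 measuring 1.61 Å at the transition state. The forecast of 2.05 Å for C4-C6 was 0.44 Å too long. The oxygen contact is the other distance to read. The optimised geometry gives C8-O2 measuring 2.45 Å. The forecast of 2.55 Å for C8-O2 was 0.10 Å too long, which counts as a hit. The path finishes with C4-C6 measuring 1.51 Å at the product end of the path and C8-O2 measuring 1.38 Å.

By bond order is meant the Wiberg bond order in the IAO basis, by charge the IAO charge, at B3LYP-D3(BJ)/def2-SVP. The two ring-closing bonds stand at a bond order of 0.77 for C4-C6 at the transition state and a bond order of 0.15 for C8-O2. The drawn double bonds of the two ketenes come in at a bond order of 1.14 for C4-C8 and a bond order of 1.40 for C6-O2. C4-C6 has made 78% of its change in bond order, and C8-O2 has made 15% of its change in bond order. The two forming bonds have made 46% of their change in bond order on average. The calculation adds a synchronicity of 0.32 at the transition state. The blind forecast that the transition state would be central holds: this is a central transition state. As for the profile, the path runs in one stage.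

Next, the charge on each partner as a whole. Partner A has given up 0.44 e of charge at the transition state, and partner B has taken up 0.44 e of charge at the transition state.

The level is ωB97M-V/def2-TZVP//B3LYP-D3(BJ)/def2-SVP in the gas phase and the energies are given in electronic energy, unless something else is named; a barrier is counted from the separated molecules. For the orbitals of the two partners, the gap from the HOMO of partner B to the LUMO of partner A at B3LYP-D3(BJ)/def2-SVP, 4.9 eV, is smaller than the gap from the HOMO of partner A to the LUMO of partner B at B3LYP-D3(BJ)/def2-SVP, 5.4 eV. What does it cost to bend each partner into its shape at the saddle point? The electronic distortion energy of partner A at B3LYP-D3(BJ)/def2-SVP in the gas phase, 14.6 kcal/mol, is smaller than that of partner B, 36.7 kcal/mol. Set against that cost stands an electronic interaction energy of -35.1 kcal/mol between the two distorted partners at the transition state at B3LYP-D3(BJ)/def2-SVP in the gas phase. For the step as a whole, the calculation arrives at a reaction energy in electronic energy between the separate, relaxed molecules of the two sides at ωB97M-V/def2-TZVP//B3LYP-D3(BJ)/def2-SVP in the gas phase that comes to -35.6 kcal/mol. How high is the climb from the separated molecules? On the geometries optimised at B3LYP-D3(BJ)/def2-SVP, the saddle point's and those of the minima on both sides, the barrier in electronic energy above the separated molecules in the gas phase comes to 16.3 kcal/mol at B3LYP-D3(BJ)/def2-SVP, 19.8 kcal/mol at M06-2X/6-311+G(d,p), 18.1 kcal/mol at M06-2X/6-31G(d), 14.8 kcal/mol at PBE0-D3(BJ)/def2-TZVP and 19.3 kcal/mol at ωB97M-V/def2-TZVP. The blind forecast of 28.0 kcal/mol for the barrier in electronic energy above the separated molecules at ωB97M-V/def2-TZVP//B3LYP-D3(BJ)/def2-SVP in the gas phase was 8.7 kcal/mol too high.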